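For the step `c1(c(N2CCC(NC2=O)=O)cc(C(C)(C)C)c([c:2]1)OC)N(C(C)=O)C[CH:3]=[CH2:8]>>C1(=O)NC(=O)N(CC1)c1cc(C(C)(C)C)c(OC)[c:2]2[C@H:3](CN(c21)C(=O)C)[CH2:8]`, how long is C3-C2 at the transition state, and how large is the barrier?

In the reactant, C2 is a ring carbon with an unpaired electron. One of its ring neighbours carries the methoxy group. The other carries a nitrogen that bears an acetyl group and the allyl group. C3 is the inner alkene carbon of that allyl group, and C8 is its terminal methylene. One bond forms, C3-C2, and C8-C3 drops to a single bond, with the unpaired electron on C8 in the product. As drawn, the step is an attack of an aryl radical on an allyl group that closes a five-membered ring.

From the structures one would expect the radical at C2 to be very reactive, with the unpaired electron in an in-plane orbital of high s character. The forecaster reasoned that the strong new bond would cost only the alkene pi bond. It expected the reactant minimum to be folded toward the alkene. The forecaster judged that the compressed attack angle at C3 would add some cost, and that the methoxy group next to C2 would add a small penalty. It reasoned that the transition state should be early, so the forming C3-C2 bond should be long, beyond a normal single bond. The forecaster thought the tether would keep it from being much longer.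

The reactant alkene shows C8-C3 at 1.32 Å at the reactant end of the path. The optimised transition state has a C3-C2 separation of 2.25 Å at the transition state and C8-C3 at 1.35 Å at the saddle point. The forecast of 2.27 Å for C3-C2 ended up 0.02 Å too long. The product has C3-C2 measuring 1.52 Å at the path's end and C8-C3 at 1.48 Å at the product end.

Now the energies: the measure is gas-phase electronic energy, from the minimum on the reactant side. Behind both geometries and energies stands a neural network potential named OrbMol v2.

The step faces a barrier that comes to 5.7 kcal/mol. The blind guess of 6.0 kcal/mol for the barrier was 0.3 kcal/mol too high. The balance of the step is a -28.9 kcal/mol reaction energy between the two end minima. One starting conformer underlies the barrier. The potential stands in for ωB97M-V/def2-TZVPD.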